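Which bonds have to be made and broken, between which labelled atoms, when the two molecules on the left of `C[C:7](=[O:8])[CH:10]=[C:5]=[O:2].c1coc([C:6]#[CH:4])c1>>C[c:7]1[o:8][cH:4][c:6](-c2ccco2)[c:5](=[O:2])[cH:10]1` give the one on the right? As drawn, from left to right, this step is a [4+2] cycloaddition of an alpha-oxoketene with an alkyne to a 4H-pyran-4-one. Two bonds have to be made: O8-C4 and C5-C6. No bond is broken outright; the remaining changes of the drawing are changes of bond order. One molecule on the left is the alpha-oxoketene, in which O8 is the ketone oxygen on C7 and C5 is the central carbon of the ketene unit, with O2 as its oxygen. The other is a terminal alkyne, in which C4 is the end carbon and C6 the inner one. The molecule on the right is a six-membered ring with one ring oxygen, a ring ketone and two substituents. O8, C4, C6, C5, C10 and C7 are its ring atoms, and O2 is its ketone oxygen. O8-C7 drops to a single bond, C10-C5 drops to a single bond, and C7-C10 rises to a double bond. The triple bond C4-C6 drops to a double bond. At the reacting atoms, C4 bears a hydrogen, C6 a furan ring joined through the carbon next to the furan oxygen, C7 a methyl group and C10 a hydrogen. Both reaction energies are taken between the separate, relaxed molecules of the two sides, the reactant side's energy being taken off the product side's; the class is one in which two molecules become one; a single level serves throughout, B3LYP-D3(BJ)/def2-SVP in the gas phase, for geometries and harmonic frequencies too; free energies are for ideal gases at 298.15 K, each species at 1 atm. This step has an electronic reaction energy of -66.8 kcal/mol; in free energy it stands at -46.6 kcal/mol: a correction of +20.2 kcal/mol. +15.9 kcal/mol is the entropy term by itself: two freely moving molecules have become one, which trades translation and rotation for vibration; zero-point energy and thermal enthalpy make up the other +4.3 kcal/mol of the correction. Whatever the class, over 22,021 computed steps in which two molecules become one, the largest with 28 non-hydrogen atoms, the median of the corrections is +18.1 kcal/mol and four in five fall between +16.1 kcal/mol and +19.7 kcal/mol; a step of an unknown class can go by this: add 18.1 kcal/mol to its electronic reaction energy, give or take 2.0 kcal/mol. The margin is too narrow for some kinds of joining, though, whose correction is only about 15 kcal/mol. For the 277 steps counted in this class alone the correction has a median of +18.8 kcal/mol and spans +17.5 kcal/mol to +20.1 kcal/mol in four cases of five; this step's own correction lies over that range. With the class known, add 18.8 kcal/mol to a further step's electronic reaction energy to get the one in free energy, with a margin of 1.3 kcal/mol, as far as that range reaches from the median; both margins are on the correction between the two kinds of energy, neither on the level's own error. For this step the count of molecules alone leads to -48.7 kcal/mol, the calculation to -46.6 kcal/mol: a gap of 2.1 kcal/mol, outside the count's margin of 2.0 kcal/mol. With the class's median instead, -66.8 kcal/mol plus 18.8 kcal/mol makes -48.0 kcal/mol, 1.4 kcal/mol away from the computed -46.6 kcal/mol, outside the class's margin of 1.3 kcal/mol; on this step the class's rule is the closer of the two. On the same geometries the more reliable ωB97M-V/def2-TZVP gives this step an electronic reaction energy of -59.4 kcal/mol.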